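The bonds to name in `C[C:2]1=[C:6](C)[C@H:7](Cl)[C:3]1=O>>C[C:2](/[C:6](C)=[CH:7]\Cl)=[C:3]=O` are C3-C7, C3-C2, C6-C7 and C2-C6. The step drawn here, read from left to right, is an electrocyclic ring opening of a cyclobutenone to a vinylketene. The reactant is a four-membered all-carbon ring, running C2, C6, C7, C3 and back to C2. C2 and C6 are joined by the ring's double bond, and each of them bears a methyl group. C7 is the one saturated ring carbon: it bears a chlorine and a hydrogen and is a stereocentre, drawn with a defined configuration. C3 is the carbonyl carbon, double-bonded to its oxygen and single-bonded to its two ring neighbours, C2 and C7. The bond that has to go therefore joins the carbonyl carbon to the chlorine-bearing carbon. No bond forms between atoms that were apart in the reactant. C3-C7 breaks, and the ring opens to a chain. C3-C2 rises to a double bond, so C3 now bears its oxygen and C2 alone and is the central carbon of a ketene group. C6-C7 rises to a double bond, so C7 is now an alkene carbon with its chlorine and hydrogen and is no longer a stereocentre; as drawn, the chlorine and C2 lie on the same side of this double bond. C2-C6 drops to a single bond, and that bond links the ketene group to the alkene. Counted from the reactant at its lowest located minimum: electronic energies, gas phase, geometries from B3LYP-D3(BJ)/def2-SVP throughout. This step's barrier reads 37.6 kcal/mol at M06-2X/def2-TZVP and 38.2 kcal/mol at ωB97M-V/def2-TZVP, a move by +0.6 kcal/mol. The 578 steps of its class computed alike show +0.8 kcal/mol in the median for that change, eight of ten between +0.4 kcal/mol and +1.2 kcal/mol: this step lies inside that span. In eight of ten or more of these steps the class's median, added to the barrier at M06-2X/def2-TZVP, gave the barrier at ωB97M-V/def2-TZVP to within 0.4 kcal/mol: on a next step of the class computed alike allow for that much. This step's own sum, 38.4 kcal/mol, misses its barrier at ωB97M-V/def2-TZVP by 0.2 kcal/mol: within the allowance.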